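Exam question: how high is the barrier of the step that joins `[CH2:8]=[O:6]` and `C#[C:3][O:5]C(C)=O` into `C#COCOC(C)=O`, and how far does that number differ from level to level?

Answer: at the saddle point the bonds change in a ring of four atoms, C3, O5, C8 and O6. In the reactants, O5 links the alkyne carbon C3 to the acetyl group, while C8 and O6 are the two ends of a carbon-oxygen double bond. Across the ring, C8-O5 forms and O6-C3 forms. O5-C3 breaks, and C8-O6 drops to a single bond. The acetyl-bearing oxygen O5 thus passes from C3 to C8, and O6 takes its place on C3, so the product holds the new methylene unit between O5 and O6.

The saddle point and the minima on both sides were optimised at B3LYP-D3(BJ)/def2-SVP in gas phase, and each other level is a single point on those geometries. What does the dispersion term contribute to the barrier of this step? What does a change to another functional and basis set do to it? And how high is the barrier at each level?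

Energies are given in electronic energy at B3LYP-D3(BJ)/def2-SVP in the gas phase, unless something else is named, and a barrier is counted from the separated molecules. Between the two B3LYP levels, the difference is the dispersion term: at B3LYP-D3(BJ)/def2-SVP, in electronic energy, the D3(BJ) dispersion term lowers the barrier, counted from the separated molecules, by 4.1 kcal/mol. Next comes the level with another functional and another basis set: in electronic energy in the gas phase, the change from B3LYP-D3(BJ)/def2-SVP to ωB97M-V/def2-TZVP//B3LYP-D3(BJ)/def2-SVP raises the barrier, counted from the separated molecules, by 3.1 kcal/mol. The barriers themselves now stand in the same order of levels. On the geometries optimised at B3LYP-D3(BJ)/def2-SVP, the saddle point's and those of the minima on both sides, the barrier in electronic energy above the separated molecules in the gas phase comes to 55.8 kcal/mol at B3LYP-D3(BJ)/def2-SVP, 59.9 kcal/mol at B3LYP/def2-SVP and 59.0 kcal/mol at ωB97M-V/def2-TZVP.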